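Right, look at the board with me. Here is the reaction as drawn: `CS(=O)(=O)[N:5]=[N+:6]=[N-:1].O=C(C1CC1)[CH:3]=[CH2:7]>>CS(=O)(=O)[N:5]1[N:6]=[N:1][CH2:7][C@H:3]1C(=O)C1CC1`. On the left you see a chain of three nitrogen atoms, N5, N6 and N1. N5 carries a sulfonyl group, with a methyl group on the sulfur, while N1 at the other end of the chain carries nothing at all. Now the second molecule. C3 and C7 are joined by the carbon-carbon double bond. C3 holds one hydrogen and a carbonyl group, whose carbon also bears a cyclopropyl ring, and C7 is a methylene end.

As drawn, from left to right, this step is a 1,3-dipolar cycloaddition of an azide to an alkene.

Read the right-hand side and you can name the bonds. Two new bonds form, N5-C3 and N1-C7. N5-N6 drops to a single bond, and C3-C7 drops to a single bond as well. The product holds a ring of five atoms, with the sulfonyl group on N5 and the carbonyl group on C3.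

Now for the path itself, and you need two conventions for it. Energies are given in electronic energy at B3LYP-D3(BJ)/def2-SVP in the gas phase and a barrier is counted from the complex of the two partners, unless something else is named. Bond orders are Wiberg bond orders in the IAO basis.

Keep your eyes on two pairs of atoms throughout: N5 with C3, and N1 with C7. 1% of the way along the stretch of the path in which the bonds change, the electronic energy at B3LYP-D3(BJ)/def2-SVP in the gas phase lies 8.9 kcal/mol above the complex of the two partners; N5-C3 measures 2.57 Å (bond order 0.04), N1-C7 measures 2.59 Å (0.06).

Where does the transition state lie? The transition state lies at 45% of the stretch of the path in which the bonds change. And how high is the climb to it? You get a barrier of 19.2 kcal/mol at B3LYP-D3(BJ)/def2-SVP in the gas phase, in electronic energy, above the complex of the two partners. Beside that figure stands a barrier of 23.2 kcal/mol at ωB97M-V/def2-TZVP//B3LYP-D3(BJ)/def2-SVP in the gas phase, in electronic energy, above the complex of the two partners. How far have the bond changes come there? Judged by how far the bond changes have come at the transition state, 37% on average (under 40% early, over 60% late), the transition state is early; the per cent of the stretch says where it lies on the way, which is another measure. Along the path the bonds change in one stage. At the transition state the reacting atoms form a ring of five atoms, and the arrangement is s-cis: the carbonyl group on C3 has its oxygen on the same side of its bond to C3 as the double bond C3-C7.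

Now go on along the path, and return to the same pairs, N5 with C3 and N1 with C7. 98% of the way along the stretch of the path in which the bonds change, the electronic energy at B3LYP-D3(BJ)/def2-SVP in the gas phase lies 7.2 kcal/mol below the complex of the two partners; N5-C3 measures 1.61 Å (bond order 0.86), N1-C7 measures 1.49 Å (0.98). From the point at 98% of that stretch the energy has 10.0 kcal/mol yet to fall to the minimum at the product end of the path. The calculation finds a -17.2 kcal/mol reaction energy at B3LYP-D3(BJ)/def2-SVP in the gas phase, in electronic energy, between the minima at the two ends of the path.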